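Right, everyone, eyes on the structures. We begin at the reactant end of the path, before any bond has started to change, and this is what you have in front of you: `[CH3:5][OH:7].Cc1ccc(/[CH:6]=[N:9]/C)cc1>>[CH2:5]=[O:7].Cc1ccc([CH2:6][NH:9]C)cc1`. As drawn, from left to right, this step is an uncatalysed transfer of two hydrogens from an alcohol to an imine.

What are the two molecules? On the left stands methanol, `[CH3:5][OH:7]`. Its carbon is C5 and its oxygen is O7. Two of its hydrogens are named after the atoms they start on: H5 sits on C5 and H7 sits on O7. Besides H5 and O7, C5 carries two other hydrogens, and these stay where they are.

Beside the alcohol stands the imine, `C/[N:9]=[CH:6]/c1ccc(C)cc1`. Its double bond joins C6 to N9. What sits on these two atoms? C6 carries one hydrogen and a benzene ring of six carbons, and the ring has a methyl group at the position opposite C6. N9 carries a methyl group of its own. The oxygen end of the alcohol and the nitrogen end of the imine each hold a single substituent apart from the bonds of the reacting atoms: a hydrogen, H7, on O7, and that methyl group on N9.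

Now, which bonds change? Take the hydrogen on carbon: H5-C5 breaks and H5-C6 forms, so H5 passes from carbon to carbon. Take the hydrogen on oxygen: O7-H7 breaks and H7-N9 forms, so H7 passes from oxygen to nitrogen. That makes two bonds that form and two that break, all in the same step. Two more bonds change their order: C5-O7 rises to a double bond, and C6-N9 drops to a single bond. The benzene ring and the two methyl groups of the imine take no part in these changes.

And what stands at the product end? You have formaldehyde, `[CH2:5]=[O:7]`, in which C5 holds its two remaining hydrogens and a double bond to O7. You also have a secondary amine, `C[NH:9][CH2:6]c1ccc(C)cc1`. There C6 carries two hydrogens, one of them the former H5, along with the benzene ring and N9, and N9 carries the former H7, the methyl group and C6.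

A bond's progress is the share made of its change in Wiberg bond order from end to end of the path; the energies, electronic, in the gas phase, at B3LYP-D3(BJ)/def2-SVP, count from the complex of the two partners. The barrier comes to 35.2 kcal/mol, the reaction energy to +9.2 kcal/mol. At the saddle point H5-C6 measures 1.52 Å (bond order 0.34), H7-N9 measures 1.09 Å (bond order 0.68), H5-C5 measures 1.30 Å (bond order 0.57) and O7-H7 measures 1.48 Å (bond order 0.21). 57%: so far, on the mean, the four forming and breaking bonds have come at the saddle point; over 76 steps of the class, computed alike, the median is 52%, and the middle eight tenths run from 49% to 56%: this step lies at the upper edge of that span, within a point of its end. Of these steps the half with a reaction energy of +3.8 kcal/mol or under has its saddle points at a median of 50%, the other half at 54%: in this class the bonds have come less far at the saddle points of the less uphill steps; this step is of the more uphill half. From class to class: of the 154 classes computed alike, the third whose median reaction energies are the most downhill (-108.0 kcal/mol to -35.0 kcal/mol) has its classes' saddle points at a median of 26%, the middle third 39%, the third at the uphill end (-10.0 kcal/mol to +38.3 kcal/mol) 51%; this step's class, at +3.8 kcal/mol, is of the last third; for related steps textbooks know this direction, the more downhill the earlier the saddle point, as the Hammond postulate. Within 4 points of the median of this step's class: there lie eight of ten or more of its steps, and so much a next step of the class has to allow for; less far the less uphill that next step is.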